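What can be read off the drawing before any number is asked for? The reactant `c1no[c:7]([CH:1]=[O:2])[n:5]1` is a five-membered ring holding two nitrogens and one oxygen, with a formyl group on ring carbon C7. C7 sits between the ring oxygen and the ring nitrogen N5. The formyl carbon C1 carries the hydrogen H1 and the oxygen O2. The products are carbon monoxide, `[O+:2]#[C-:1]`, and the ring `c1n[o+][c-:7][nH:5]1`, in which N5 bears the former H1 and C7 has no substituent, drawn with a negative formal charge beside a positively charged ring oxygen. So three things must happen: N5-H1 forms, C1-C7 breaks, and C1-H1 breaks. The reacting atoms C1, C7, N5 and H1 make a ring of four atoms at the transition state.

What would one guess from this alone? The forecaster reasoned that a hydrogen passing through a four-membered arrangement should be costly. It reasoned further that the carbonyl group would give up its conjugation with the ring ahead of any gain from making carbon monoxide, so the barrier was expected to be large. The forecaster thought that the hydrogen, as the lightest atom, would start to leave C1 first, and that its bond to N5 would build up only afterwards. The carbon-carbon cleavage was expected to come after the hydrogen transfer, so the forecaster pictured a path in two stages over one saddle. Because the product side should lie high in energy, the forecaster expected a late transition state.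

To test any of this, conventions have to be fixed. For the energies, the level is B3LYP-D3(BJ)/def2-SVP in the gas phase and the energies are given in electronic energy, unless something else is named; a barrier is counted from the minimum at the reactant end of the path. For the bonds, by bond order is meant the Wiberg bond order in the IAO basis.

Where do the atoms of the four-membered ring stand midway through the bond changes? The calculation shows that 50% into the stretch of the path in which the bonds change, the electronic energy at B3LYP-D3(BJ)/def2-SVP in the gas phase stands at 54.6 kcal/mol above the minimum at the reactant end of the path; N5-H1 is 1.73 Å long (bond order 0.09), C1-C7 is 2.03 Å long (0.58), C1-H1 is 1.13 Å long (0.78). The forecast that the carbon-carbon cleavage would come only after the hydrogen transfer does not hold: C1-C7 is already partly broken here, while H1 is still on C1. The next thing to know is where the saddle lies. According to the calculation, the transition state comes at 60% of the stretch of the path in which the bonds change. How high is it? The calculation gives a barrier of 61.7 kcal/mol in electronic energy above the minimum at the reactant end of the path at B3LYP-D3(BJ)/def2-SVP in the gas phase. A single-point energy on the same geometry gives a barrier of 61.5 kcal/mol in electronic energy above the minimum at the reactant end of the path at ωB97M-V/def2-TZVP//B3LYP-D3(BJ)/def2-SVP in the gas phase. On the height, then: the blind forecast of 52.0 kcal/mol for the barrier in electronic energy above the minimum at the reactant end of the path at B3LYP-D3(BJ)/def2-SVP in the gas phase came out 9.7 kcal/mol too low.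

What about the two bonds to H1 at the saddle? The calculation finds that C1-H1 and N5-H1 are about equally far along at the transition state. On the sequence along the path: the blind forecast that C1-H1 would change before N5-H1 along the path does not hold: along the path C1-H1 and N5-H1 change together. On the place of the saddle: the forecast that the transition state would be late does not hold: judged by how far the bond changes have come, the transition state is central.

What remains is to look beyond the saddle, at where H1 sits and how distant C1 is from C7. In the calculation, 76% into the stretch of the path in which the bonds change, the electronic energy at B3LYP-D3(BJ)/def2-SVP in the gas phase stands at 45.1 kcal/mol above the minimum at the reactant end of the path; N5-H1 is 1.03 Å long (bond order 0.79), C1-C7 is 2.18 Å long (0.28), C1-H1 is 1.92 Å long (0.08). Does the path show a division into parts? On its shape: the blind forecast that the path would run in two stages does not hold: the path has a single stage.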